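The bonds to make and break sit in `C/[N+:4]([O-:1])=[CH:5]/C#N.CS(=O)(=O)/[N:7]=[CH:9]/C>>CS(=O)(=O)[N:7]1[C@@H:5](C#N)[N:4](C)[O:1][C@@H:9]1C`: C5-N7 and O1-C9 form, and no bond is drawn as breaking. The step drawn here, read from left to right, is a 1,3-dipolar cycloaddition of a nitrone to an imine. The left-hand molecule is an open-chain nitrone: N4 carries a methyl group and the formal positive charge, O1 carries the formal negative charge, and N4 is double-bonded to C5, a carbon with one hydrogen and a cyano group. The other molecule is an imine whose N7 carries a methylsulfonyl group and is double-bonded to C9, a carbon with one hydrogen and a methyl group. C5-N4 drops to a single bond, and N7-C9 drops to a single bond. N4 and O1 end up formally neutral. The product is a five-membered ring of N7, C5, N4, O1 and C9, with C5 and C9 as its two stereocentres, in the configuration drawn. At the saddle point the reacting atoms form a ring of five atoms, and the arrangement is exo. Every barrier here is an electronic energy at B3LYP-D3(BJ)/def2-SVP; barriers are heights above the separated molecules; no structure was relaxed in a solvent model: each such model acts on the gas-phase geometries as they are. This step has a barrier of 14.3 kcal/mol in a conductor-like polarizable continuum model of acetonitrile and one of 14.2 kcal/mol in the SMD (solvation model based on density) continuum model of acetonitrile: a change of -0.1 kcal/mol. Among the steps counted for the class, 67 in all, the median shift of the barrier is -1.1 kcal/mol; eight of ten lie between -1.7 kcal/mol and -0.6 kcal/mol; this step, itself counted, lies above that span. As for a further step of this class, the class's rule gives that step's barrier in the SMD model of acetonitrile as the one in the conductor-like model of acetonitrile less 1.1 kcal/mol; the margin that goes with the estimate is 0.6 kcal/mol, the span's greatest distance from the median; the margin is as wide as the shift scatters in the class and says nothing of a model's accuracy; more than half of the median shift is margin here (0.6 kcal/mol of 1.1 kcal/mol): the direction carries to a further step, the size much less so. Carried out on this step, the rule gives 14.3 kcal/mol less 1.1 kcal/mol, that is 13.2 kcal/mol, beside 14.2 kcal/mol computed in the SMD model of acetonitrile; the gap, 1.0 kcal/mol, lies outside the margin; had nothing been taken off, only 0.1 kcal/mol would lie between the two: this step is served better without the rule.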